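What could the forecaster see? It had the drawn reaction, `COC(=O)[CH:4]=[N+:6]=[N-:2].CCCC[C:1]#[CH:3]>>CCCC[C:1]1=[CH:3][C@H:4](C(=O)OC)[N:6]=[N:2]1`, together with the bonds that change, the level, the medium and the question. It could see no barrier, no length and no bond order from the calculation, and you should keep that in mind as we go through its reasoning.

The step drawn here, read from left to right, is a 1,3-dipolar cycloaddition of a diazo compound to an alkyne. Partner A is `COC(=O)[CH:4]=[N+:6]=[N-:2]`, which bears N2, C4 and N6, and partner B is `[CH:3]#[C:1]CCCC`, which bears C1 and C3.

Read the drawing with me. C4 carries the ester group and one hydrogen, and it is joined to N6, which is joined to N2. C3 is the terminal carbon of the alkyne, and C1 carries the butyl chain. The bonds C4-C3 and N2-C1 form, so a ring of five atoms closes through C1, C3, C4, N6 and N2. In the product C4-N6 drops to a single bond, and the triple bond C3-C1 is drawn as a double bond.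

Now put yourself in the forecaster's place. What would you reason from these structures alone? The forecaster reasoned that the alkyne would be a reluctant partner because its linear geometry would have to bend. The forecaster judged the diazo compound moderately activated and the alkyne unactivated. The forecaster guessed a barrier from that pairing. The forecaster thought C4 the better donor end of the dipole and C3 the better acceptor. It reasoned that C4-C3 should be clearly shorter than N2-C1 at the transition state. The forecaster guessed a length for each of these two bonds. It also expected a central transition state, between early and late.

Now to the calculation, one item at a time. It locates a saddle point with a single imaginary frequency of 488i cm-1, and along the path the bonds change in one stage. How do the two forming bonds share the motion of that mode? Of the stretching of the two forming bonds in the imaginary mode, C4-C3 makes up 62%, and of the stretching of the two forming bonds in the imaginary mode, N2-C1 makes up 38%.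

Take the forming bonds one at a time. The optimised structure has C4-C3 measuring 2.20 Å at the transition state. The forecast of 2.20 Å for C4-C3 proved exactly right, which counts as a hit. The other forming bond appears with N2-C1 measuring 2.28 Å. The forecast of 2.48 Å for N2-C1 proved 0.20 Å too long. For scale, the same two bonds end up with C4-C3 measuring 1.49 Å at the product end of the path and N2-C1 measuring 1.44 Å.

Lengths alone leave a question open, and for that question you need a measure. Here the bond orders are of Wiberg's kind, in the IAO basis and the charges are IAO charges, at B3LYP-D3(BJ)/def2-SVP. The saddle point then carries C4-C3 with a bond order of 0.32 at the transition state and N2-C1 with a bond order of 0.27. Inside the partners stand C4-N6 with a bond order of 1.25, C3-C1 with a bond order of 2.53 and N6-N2 with a bond order of 2.30. How far along the path does that place the structure? C4-C3 stands at 31% of its change in bond order, and N2-C1 stands at 25% of its change in bond order. On average the two forming bonds stand at 28% of their change in bond order. The blind forecast that the transition state would be central does not hold: the saddle point is early.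

Energies come in now, and the level is ωB97M-V/def2-TZVP//B3LYP-D3(BJ)/def2-SVP in the gas phase, the energies are given in electronic energy and a barrier is counted from the separated molecules, unless something else is named. Taken from one side of the arrow to the other, the step comes to a reaction energy of -47.6 kcal/mol between the separate, relaxed molecules of the two sides, in electronic energy at ωB97M-V/def2-TZVP//B3LYP-D3(BJ)/def2-SVP in the gas phase. What does it cost to bring the two molecules into their transition-state shapes? The electronic distortion energy of partner B at B3LYP-D3(BJ)/def2-SVP in the gas phase, 9.1 kcal/mol, is smaller than that of partner A, 21.4 kcal/mol. The partners then attract each other at that geometry, and the balance runs like this: the 21.4 kcal/mol of electronic energy to distort partner A, the 9.1 kcal/mol of electronic energy to distort partner B and the electronic interaction energy of -14.8 kcal/mol between them add up to the barrier of 15.7 kcal/mol in electronic energy above the separated molecules at B3LYP-D3(BJ)/def2-SVP in the gas phase.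

And how high is the barrier itself? The barrier in electronic energy above the separated molecules in the gas phase, always with the saddle point and the minima on both sides as optimised at B3LYP-D3(BJ)/def2-SVP, comes to 15.7 kcal/mol at B3LYP-D3(BJ)/def2-SVP, 19.6 kcal/mol at M06-2X/6-311+G(d,p), 20.0 kcal/mol at ωB97X-D/6-311+G(d,p), 21.7 kcal/mol at ωB97X-D/def2-TZVP and 19.5 kcal/mol at ωB97M-V/def2-TZVP. The blind forecast of 18.5 kcal/mol for the barrier in electronic energy above the separated molecules at ωB97M-V/def2-TZVP//B3LYP-D3(BJ)/def2-SVP in the gas phase proved 1.0 kcal/mol too low, which counts as a hit.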